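Which bonds have to be made and broken in `CCc1ccc(-[c:1]2[n:7][s:4][c:3](=O)[o:8]2)cc1>>CCc1ccc([C:1]#[N+:7][S-:4])cc1.O=[C:3]=[O:8]`? The step drawn here, read from left to right, is a loss of carbon dioxide from a 1,3,4-oxathiazol-2-one to a nitrile sulfide. The reactant `CCc1ccc(-[c:1]2[n:7][s:4][c:3](=O)[o:8]2)cc1` is a five-membered ring of two carbons, one nitrogen, one sulfur and one oxygen, with a para-ethylphenyl group on one ring carbon and an exocyclic carbonyl oxygen on the other. In the labelled drawing, the ring runs C1, N7, S4, C3, O8 and closes from O8 back to C1. C1 bears the para-ethylphenyl group, and C3, the carbonyl carbon, is bonded to S4 and O8. Two bonds are gone on the product side: C1-O8 breaks and S4-C3 breaks. The drawing holds no bond between two atoms that were unbonded in the reactant. In `CCc1ccc([C:1]#[N+:7][S-:4])cc1`, C1-N7 is drawn as a triple bond. N7 bears a formal positive charge, and S4, bonded to N7 alone, is a terminal atom with a formal negative charge. In `O=[C:3]=[O:8]`, C3-O8 rises to a double bond. O8 is bonded to C3 alone, and C3 carries the former carbonyl oxygen as its second doubly bonded partner. Reaction energies are differences between the separate, relaxed molecules of the two sides; both levels are run on one set of geometries, from B3LYP-D3(BJ)/def2-SVP; the comparison is of electronic energies in the gas phase. This step's reaction energy reads 9.7 kcal/mol at B3LYP/def2-SVP and 14.5 kcal/mol at B3LYP-D3(BJ)/def2-SVP, a shift of +4.8 kcal/mol. For this class (261 counted steps), shifts run from +4.5 kcal/mol to +5.3 kcal/mol in eight cases of ten, with a median of +4.8 kcal/mol; this step is among those counted and lies inside that span. As to a further step of the class, the estimate of the reaction energy at B3LYP-D3(BJ)/def2-SVP is the value at B3LYP/def2-SVP plus 4.8 kcal/mol, usually to within 0.5 kcal/mol, as far as that span reaches from the median; what the margin covers is the shift's spread among the counted steps, not the error of either level. Worked on this step, 9.7 kcal/mol plus 4.8 kcal/mol makes 14.5 kcal/mol: the value at B3LYP-D3(BJ)/def2-SVP, to the tenth.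

How often such an estimate holds was counted on some computed cases of the class; for further cases it may hold less often.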